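The first structure, `C=CC(O)C(C)C=O`, is an open chain of carbon atoms and contains no ring. With labels on the atoms that take part it is written `C=[CH:6][CH:7](O)[CH:5](C)[CH:2]=O`. At one terminus stands a vinyl group, whose inner carbon is C6. C6 is bonded to C7, a carbon that bears a hydroxyl group and one hydrogen. C7 is bonded to C5, which bears a methyl group and one hydrogen. C5 is bonded to C2, the carbon of an aldehyde group. The four labelled carbons form a row, C6, C7, C5, C2, with the vinyl group attached at the hydroxyl-bearing carbon and the aldehyde group at the methyl-bearing carbon.

The labels are carried from one step into the next, so that an atom has one label throughout. Where a molecule has several like atoms, which of them gets the label is our convention, no finding. From the first structure to the last, by the labels: C7-C2 and C5-C6 are there at the end and were not at the start; C7-C6 and C5-C2 were there at the start and are not at the end; C2-C6 forms and breaks again on the way.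

Which bonds change in each of the two steps? What molecules stand between the two ends of the chain? How far has each changing bond come at its saddle point, and how high is each barrier?

The first step comes now. In step 1 C2-C6 forms and C7-C6 and C5-C2 break. Read off the row of four carbons, the two breaking bonds are the outer ones, and the forming bond joins the two carbons at the row's outer positions. What is left between the two broken bonds is the middle pair of carbons with their hydroxyl and methyl groups. C7-C5 rises to a double bond. The product side holds two molecules, `C/C=C\O` and `C=CC=O`, with labels `C/[CH:5]=[CH:7]\O` and `C=[CH:6][CH:2]=O`. In the former, an enol, C5 bears the methyl group and C7 the hydroxyl group, and the two groups are drawn on one side of the double bond. In the latter the vinyl carbon C6 is bonded directly to the aldehyde carbon C2. The vinyl group and the aldehyde group, which stood at opposite termini of the row in the reactant, are neighbours in this product. How high is the barrier between these two sides?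

The energies are electronic energies, without zero-point or thermal corrections; the level is B3LYP-D3/TZVP, the medium the gas phase; a barrier counts from the side before its step, each molecule optimised on its own. Bond orders and charges are ours, at B3LYP-D3(BJ)/def2-SVP on the RGD1 data set's geometries; the energies, at B3LYP-D3/TZVP, are the set's own; it tied each saddle point to its reaction by a trained classifier and reports no path followed from any of them at a DFT level.

The calculation gives a barrier of 70.9 kcal/mol for step 1. With it comes a reaction energy of 16.2 kcal/mol for step 1. At the saddle point the reacting atoms form a ring of four atoms. How long are the three changing bonds there? The optimised geometry has 1.72 Å for C2-C6 and 2.09 Å for C7-C6 and 1.61 Å for C5-C2 at the saddle point of step 1. By bond order is meant the Wiberg bond order in the IAO basis, by charge the IAO charge, at B3LYP-D3(BJ)/def2-SVP on the data set's geometries. By that measure the ring shows C2-C6 with a bond order of 0.69 at the saddle point of step 1 and C7-C6 with a bond order of 0.35. Beside them stand C5-C2 with a bond order of 0.81 and C7-C5 with a bond order of 1.06.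

The second step has the two molecules `C=[CH:6][CH:2]=O` and `C/[CH:5]=[CH:7]\O` as its reactant side. In step 2 C7-C2 and C5-C6 form and C2-C6 breaks. The bond that breaks is the one between the vinyl carbon and the aldehyde carbon of the unsaturated aldehyde; each of these two carbons finds a new bond to one carbon of the enol's double bond. The aldehyde carbon C2 becomes bonded to the hydroxyl-bearing C7, and the vinyl carbon C6 to the methyl-bearing C5. C7-C5 drops to a single bond. The product is one molecule, `C=CC(C)C(O)C=O`, with labels `C=[CH:6][CH:5](C)[CH:7](O)[CH:2]=O`. It is an open chain: the vinyl group with C6, then C5 with its methyl group, then C7 with its hydroxyl group, then the aldehyde carbon C2. None of the drawn molecules contains a ring. At this saddle point too the reacting atoms form a ring of four atoms. Its geometry has 1.64 Å for C7-C2 and 2.05 Å for C5-C6 and 1.66 Å for C2-C6 at the saddle point of step 2. The two forming bonds appear as C7-C2 with a bond order of 0.77 and C5-C6 with a bond order of 0.38. The breaking bond appears as C2-C6 with a bond order of 0.75, and the bond between the enol carbons as C7-C5 with a bond order of 1.07. How high is this barrier? The computed result is a barrier of 57.4 kcal/mol for step 2. The other direction has a reverse barrier of 75.4 kcal/mol for step 2. The step carries a reaction energy of -18.0 kcal/mol for step 2.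

No number here says that a molecule would take this road. Each step stands in the data set as an entry of its own, and we have laid them end to end: one entry's product side is the next entry's reactant side, and its energies in the two entries agree within 0.05 kcal/mol.

Laid on one scale, the profile shows the saddle point of step 1 lying 70.9 kcal/mol above the starting molecule and the products of step 1 lying 16.2 kcal/mol above the starting molecule. The single barriers and the heights of the saddle points are two different measures of this road. The largest barrier is step 1's, 70.9 kcal/mol; the largest rise, 73.6 kcal/mol, runs from the starting molecule to step 2's saddle point: judged by electronic energy, no step of this chain is called the slowest. On the second saddle point: the products of step 1 lie 16.2 kcal/mol above the starting molecule; step 2's barrier is 57.4 kcal/mol; so its saddle point lies 73.6 kcal/mol above the starting molecule. On the top of the profile: no point of this chain lies higher than the saddle point of step 2, 73.6 kcal/mol above the starting molecule.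

The remaining numbers concern the middle side, the whole span and the final side. From the products of step 1 the way back is lower than the way on: 54.7 kcal/mol back over step 1's saddle point, 57.4 kcal/mol on over step 2's. The largest rise of this chain, 73.6 kcal/mol, runs from the starting molecule to the saddle point of step 2. As for the final side, the end of this chain lies 1.8 kcal/mol below the starting molecule.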